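`O[CH-:2][NH+:9]=[CH2:7].C[CH2:4]O`

C2-C4 and C7-H4 have to form and C4-H4 has to break in `O[CH-:2][NH+:9]=[CH2:7].C[CH2:4]O>>C[CH:4](O)[CH:2](O)[NH:9][CH3:7]`. In this step a carbon-carbon bond forms, a carbon-hydrogen bond forms, a carbon-hydrogen bond breaks and a carbon-nitrogen double bond becomes a single bond; the steps of its class, steps that start from two molecules, taken from a public data set and computed anew, all share this pattern of bonds between the same elements. In the steps of one class the same bonds change and the same ones share an atom; the members have at most 10 non-hydrogen atoms.

Two molecules go in. The first, `[CH2:7]=[NH+:9][CH-:2]O`, is a short chain of three heavy atoms, C2, N9 and C7, with a hydroxyl group at one end. C2 carries the formal negative charge, that hydroxyl group and one hydrogen. N9 carries the formal positive charge and one hydrogen, and it is double-bonded to C7, a methylene end. The second molecule is ethanol, `C[CH2:4]O`. Its reacting carbon C4 bears a methyl group, the hydroxyl group and two hydrogens, one of which is H4. H4 is the atom that changes carbons here, passing from C4 to the methylene end C7, and it crosses from one molecule to the other.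

The product, `[CH3:7][NH:9][CH:2](O)[CH:4](C)O`, is one neutral open-chain molecule, with no formal charges left. New in it is the link between C2 and C4, each of which now bears a hydroxyl group and one hydrogen. C7 is now a methyl group on N9, an amine nitrogen with one hydrogen.

Gas phase, electronic energies, barriers from the separated molecules; the geometries come from B3LYP-D3(BJ)/def2-SVP. 25.1 kcal/mol at M06-2X/def2-TZVP, 24.1 kcal/mol at ωB97M-V/def2-TZVP: this step's barrier moves by -1.0 kcal/mol between the two. Eight of ten of the 78 steps of its class computed alike show a move between -1.8 kcal/mol and -0.5 kcal/mol, with a median of -1.2 kcal/mol: this step lies inside that span. A next step of this class computed alike: its barrier at M06-2X/def2-TZVP plus the class's median, give or take 0.7 kcal/mol, is what to expect at ωB97M-V/def2-TZVP: it held in eight of ten or more of these steps. Taken as it is, this step's barrier at M06-2X/def2-TZVP misses the one at ωB97M-V/def2-TZVP by 1.0 kcal/mol; with the median added it reads 23.9 kcal/mol and misses by 0.2 kcal/mol: within the allowance. The 78 steps counted include this step.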